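I start with what the forecaster could see. It had the two drawn structures, the list of bonds that change, the level and the medium. It had no number from the calculation.

Let me look at the same structures. The reactant is `C/[CH:2]=[C:6](\N)[CH:4]=[C:5](N)N`. It is an open chain of four reacting carbons: C2, C6, C4, C5. C2 bears a methyl group. C6 bears one amino group. C5 bears two amino groups. The product is `C[CH:2]1[C:5](N)(N)[CH:4]=[C:6]1N`. I check what has to happen. C5-C2 forms, so a ring of four atoms closes. C5-C4 drops to a single bond. C6-C4 rises to a double bond. C6-C2 drops to a single bond. That is the whole step as drawn.

Now the forecaster's reasoning. The forecaster pictured an electrocyclic closure of a diene to a cyclobutene, with four electrons involved. It reasoned that the small ring would be less stable than the open conjugated chain. The barrier should then contain the energy cost of the closure on top of the barrier of the reverse opening. The forecaster argued that the two amino groups on the chain end conjugate with the whole chain, and that this conjugation would be lost once that carbon becomes saturated. It thought that the lone pairs of these groups would also weaken the bond being made. The forecaster concluded that the barrier should exceed that of a plain diene. For the geometry, it assumed that the new bond would already be rather short at the saddle point. For the position along the path, the forecaster judged the transition state to be central.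

I turn to the calculation. Geometry comes ahead of energy. The saddle point has the reacting atoms in a ring of four atoms, and it shows a single imaginary frequency of 412i cm-1. As for the course of the path, the path has a single stage. The calculation gives C5-C2 at 2.20 Å at the transition state. At the far end I find C5-C2 at 1.60 Å at the product end of the path.

How far have the bonds changed at the saddle point? A convention is needed here: the bond orders are of Wiberg's kind, in the IAO basis and the charges are IAO charges, at B3LYP-D3(BJ)/def2-SVP. The calculation gives C5-C2 with a bond order of 0.44 at the transition state. On that scale, C5-C2 has covered 46% of the way to its product bond order. The chain bonds come next, with C5-C4 with a bond order of 1.19 and C6-C2 with a bond order of 1.23. The middle bond appears as C6-C4 with a bond order of 1.49.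

What about the charges on the two ends? The calculation gives C5 with a charge of 0.24 e at the reactant end of the path and C2 with a charge of -0.28 e. At the saddle point it gives C5 with a charge of 0.26 e at the transition state and C2 with a charge of -0.25 e.

Now I need energies, and their convention: the level is ωB97M-V/def2-TZVP//B3LYP-D3(BJ)/def2-SVP in the gas phase and the energies are given in electronic energy, unless something else is named; a barrier is counted from the minimum at the reactant end of the path. The calculation gives a 43.2 kcal/mol barrier in electronic energy above the minimum at the reactant end of the path at ωB97M-V/def2-TZVP//B3LYP-D3(BJ)/def2-SVP in the gas phase. For the step as a whole it gives a reaction energy of 13.0 kcal/mol in electronic energy between the minima at the two ends of the path at ωB97M-V/def2-TZVP//B3LYP-D3(BJ)/def2-SVP in the gas phase.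

I go through the items one at a time. On the new bond: the blind forecast of 2.10 Å for C5-C2 at the transition state came out 0.10 Å too short, which counts as a hit. On the position along the path: the blind forecast that the transition state would be central holds: the transition state is central. On the barrier: the blind forecast of 46.0 kcal/mol for the barrier in electronic energy above the minimum at the reactant end of the path at ωB97M-V/def2-TZVP//B3LYP-D3(BJ)/def2-SVP in the gas phase came out 2.8 kcal/mol too high.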